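`O=[C:6]=[CH:4]C(F)(F)F.CCO[CH:7]=[CH2:1]`

The bonds to make are C4-C7 and C6-C1, in the reaction `O=[C:6]=[CH:4]C(F)(F)F.CCO[CH:7]=[CH2:1]>>CCO[C@H:7]1[C@H:4](C(F)(F)F)[C:6](=O)[CH2:1]1`. The step drawn here, read from left to right, is a [2+2] cycloaddition of a ketene with an alkene to a cyclobutanone. The ketene is `O=[C:6]=[CH:4]C(F)(F)F`: C6 is double-bonded to its oxygen and to C4, and C4 carries one hydrogen and the trifluoromethyl group. The alkene is `CCO[CH:7]=[CH2:1]`: C7 carries one hydrogen and an ethoxy group, attached through its oxygen, and C1 is a methylene end. C4-C6 drops to a single bond, and C1-C7 drops to a single bond. The cyclobutanone is `CCO[C@H:7]1[C@H:4](C(F)(F)F)[C:6](=O)[CH2:1]1`, and its four ring carbons run C7, C4, C6, C1. The trifluoromethyl group on C4 and the ethoxy group on C7 stand on neighbouring ring carbons, with the ketone carbon C6 on the other side of C4 and the methylene carbon C1 on the other side of C7. C4 and C7 each bear one hydrogen, and both are drawn as stereocentres with a specified configuration. A barrier is counted from the separated molecules; every barrier here is an electronic energy at B3LYP-D3(BJ)/def2-SVP; a solvent model enters by single points alone, on the geometries optimised in the gas phase. This step has a barrier of 11.0 kcal/mol in the gas phase and one of 3.6 kcal/mol in a conductor-like polarizable continuum model of acetonitrile; the shift with the change of medium is -7.4 kcal/mol. Looking at all 72 counted steps of this class, this change of medium moves the barrier by -3.5 kcal/mol in the median; -5.8 kcal/mol to -1.8 kcal/mol covers eight of ten steps; this step belongs to those counted and lies below that span. As for a further step of this class, the barrier in the conductor-like model of acetonitrile is estimated as the one in the gas phase less 3.5 kcal/mol, in most cases within 2.3 kcal/mol (so far does the span reach from its median); the margin tells how well the one medium's barrier can stand in for the other's, nothing on the continuum model's accuracy; with 2.3 kcal/mol of margin on 3.5 kcal/mol, eight cases of ten share the sign of the shift, while its size runs from -5.8 kcal/mol to -1.8 kcal/mol. With this step's own numbers the rule reads 11.0 kcal/mol less 3.5 kcal/mol, or 7.5 kcal/mol, while the conductor-like model of acetonitrile gives 3.6 kcal/mol, so that 3.9 kcal/mol lies between the two, outside the margin; with nothing taken off the gap would be 7.4 kcal/mol.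

How often such an estimate holds was counted on some computed cases of the class; for further cases it may hold less often.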